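At the reactant end there are two molecules, `C=CC[N+:7](=[CH2:5])[O-:8]` and `[CH:9]#[CH:3]`, and nothing joins them yet. In the molecule that holds nitrogen and oxygen, N7 carries a formal positive charge, a double bond to the methylene carbon C5, a single bond to the negatively charged O8, and an allyl group that takes no part in what comes. The other molecule is the two-carbon alkyne, with C9 and C3 held by a triple bond.

What must change to reach `C=CC[N:7]1[CH2:5][CH:9]=[CH:3][O:8]1`? Two bonds form: C5-C9 is a new bond from carbon to carbon, and O8-C3 is a new bond from oxygen to carbon. C5-N7 drops to a single bond. In the alkyne the triple bond is drawn as a double bond in the product. The formal charges on N7 and O8 are gone in the product. The product ring holds five atoms, namely N7, C5, C9, C3 and O8.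

This leaves open questions. How long are the two new contacts at the start of the stretch in which the bonds change, and what has the energy reached there? Where on that stretch does the transition state lie? How high is it? Where does each new bond pass its midpoint? And what do the ring bonds look like at the product end?

Two conventions come in ahead of the numbers. For the energies, energies are given in electronic energy at B3LYP-D3(BJ)/def2-SVP in the gas phase, unless something else is named, and a barrier is counted from the complex of the two partners. For the bonding, bond orders are Wiberg bond orders in the IAO basis and charges are IAO charges.

Now to the start of the stretch, with an eye on the two gaps between the partners, the one at C5 and C9 and the one at O8 and C3. In the computed path, 4% into the stretch of the path in which the bonds change, the electronic energy at B3LYP-D3(BJ)/def2-SVP in the gas phase stands at 7.8 kcal/mol above the complex of the two partners; C5-C9 is 2.64 Å long (bond order 0.07), O8-C3 is 2.46 Å long (0.08).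

Where is the saddle point? The reacting atoms form a ring of five atoms there, and the transition state lies at 38% of the stretch of the path in which the bonds change. As for its character, judged by how far the bond changes have come, the transition state is early.

What do the two gaps and the energy look like at that place? The optimised path shows that 38% into the stretch of the path in which the bonds change, the electronic energy at B3LYP-D3(BJ)/def2-SVP in the gas phase stands at 15.5 kcal/mol above the complex of the two partners; C5-C9 is 2.18 Å long (bond order 0.35), O8-C3 is 2.14 Å long (0.31).

How high is the top? The path's own level yields a 15.5 kcal/mol barrier in electronic energy above the complex of the two partners at B3LYP-D3(BJ)/def2-SVP in the gas phase. A second energy on the same geometry comes out as an 18.4 kcal/mol barrier in electronic energy above the complex of the two partners at ωB97M-V/def2-TZVP//B3LYP-D3(BJ)/def2-SVP in the gas phase.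

Is there any resting place between the top and the product? According to the calculation, the path runs in one stage.

Where does each of the new bonds reach its midpoint? For the carbon pair, C5-C9 is half changed at 49% of the stretch of the path in which the bonds change. For the oxygen and its carbon, O8-C3 is half changed at 57% of that stretch.

What remains is the product end, where the thing to look at is the closed ring and its two new links. There, 99% into the stretch of the path in which the bonds change, the electronic energy at B3LYP-D3(BJ)/def2-SVP in the gas phase stands at 37.9 kcal/mol below the complex of the two partners; C5-C9 is 1.55 Å long (bond order 0.98), O8-C3 is 1.46 Å long (0.99).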